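Student: How high is the barrier for `C[N-:7]/[NH+:4]=[CH:2]\[C@@H:9](O)[CH3:6]>>C[N:7]([NH:4]/[CH:2]=[CH:9]\O)[CH3:6]`, and where does its transition state stand between the two ends of the path?

Tutor: Start with what a forecaster could see before any calculation: the two structures, the list of bonds that change, the level, the medium and the question. It could see no computed number at all. Read the structures in the same spirit. C6 is a methyl carbon on C9, and C9 also bears the hydroxyl group and is joined to C2. C2 has a double bond to N4, which carries a formal positive charge. N4 is joined to N7, which carries a formal negative charge and a methyl group of its own. Going to the product, C6-N7 forms, C6-C9 breaks, C9-C2 rises to a double bond, and C2-N4 drops to a single bond. So the methyl group moves from carbon to nitrogen.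

Now take the forecaster's reasoning. The forecaster pictured N7 attacking the methyl carbon from the back side. It expected the conjugated fragment around N4 to take up the electron pair left on C9. The forecaster reasoned that a methyl group is a poor migrating group. The carbon in transit should be roughly trigonal-bipyramidal and held between a breaking bond and a forming bond. The forecaster argued that a near-linear arrangement of N7, C6 and C9 would be hard to reach inside a cycle. That should push the barrier up. Against that, the forecaster reasoned that the reactant with its separated charges would already be uncomfortable and that N7 would be a strong nucleophile. Both points should bring the barrier down somewhat. The forecaster weighed these points and guessed one figure for the barrier.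

Both partial bonds should be long at the transition state. The forecaster thought that a forming bond in a downhill transfer would be less developed than a breaking one. It expected C6-N7 to be the longer of the two and guessed a distance for each. The forecaster reasoned that a transferring methyl group would have to sit roughly midway between the atom it leaves and the atom it joins. It expected a central transition state.

Now the calculation. Unless something else is named, an energy here is an electronic energy at ωB97M-V/def2-TZVP on geometries from B3LYP-D3(BJ)/def2-SVP in the gas phase, and a barrier is counted from the minimum at the reactant end of the path. The calculation gives a barrier of 68.9 kcal/mol in electronic energy above the minimum at the reactant end of the path at ωB97M-V/def2-TZVP//B3LYP-D3(BJ)/def2-SVP in the gas phase. The blind forecast of 38.0 kcal/mol for the barrier in electronic energy above the minimum at the reactant end of the path at ωB97M-V/def2-TZVP//B3LYP-D3(BJ)/def2-SVP in the gas phase came out 30.9 kcal/mol too low. Next comes a -14.0 kcal/mol reaction energy in electronic energy between the minima at the two ends of the path at ωB97M-V/def2-TZVP//B3LYP-D3(BJ)/def2-SVP in the gas phase.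

Turn to the two partial bonds, beginning with the new one. The path ends with C6-N7 at 1.45 Å at the product end of the path, and the optimised structure of the saddle has C6-N7 at 2.25 Å at the transition state. The forecast of 2.20 Å for C6-N7 came out 0.05 Å too short, which counts as a hit. The carbon-carbon bond appears as C6-C9 at 1.54 Å at the reactant end of the path, and the transition state has C6-C9 at 2.26 Å at the transition state. The forecast of 2.02 Å for C6-C9 came out 0.24 Å too short.

The motion across the saddle comes with a single imaginary frequency of 647i cm-1. Of the stretching of the two forming and breaking bonds in the imaginary mode, C6-N7 makes up 39%, and of the stretching of the two forming and breaking bonds in the imaginary mode, C6-C9 makes up 61%.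

Next, the electrons. The bond orders are of Wiberg's kind, in the IAO basis and the charges are IAO charges, at B3LYP-D3(BJ)/def2-SVP. The calculation has C6-N7 with a bond order of 0.44 at the transition state and C6-C9 with a bond order of 0.43. Two other bonds show N7-N4 with a bond order of 1.24 and C9-C2 with a bond order of 1.41. The methyl carbon goes with a charge of -0.39 e on C6 at the reactant end of the path and a charge of -0.44 e on C6 at the transition state. The carbon it leaves has a charge of 0.10 e on C9 at the reactant end of the path and a charge of 0.04 e on C9 at the transition state.

Now the look of the whole event. Along the path the bonds change in one stage, with a synchronicity of 0.86 at the transition state. C6-N7 stands at 43% of its change in bond order at the transition state, and C6-C9 stands at 57% of its change in bond order. The two forming and breaking bonds have made 50% of their change in bond order on average. As for where the saddle stands on the path, the blind forecast that the transition state would be central holds: the saddle point is central.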